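Two groups sit on the five-carbon ring as drawn, a dimethylboryl group and a difluorophenyl group, and the reaction is `C[B:8](C)[C@H:9]1[CH:4]=[CH:3][CH:7]=[C:2]1c1cc(F)cc(F)c1>>C[B:8](C)[C@@H:4]1[CH:9]=[C:2](c2cc(F)cc(F)c2)[CH:7]=[CH:3]1`. As drawn, from left to right, this step is a [1,5]-sigmatropic shift of a boryl group around a cyclopentadiene ring.

Where does each group stand in the reactant, `C[B:8](C)[C@H:9]1[CH:4]=[CH:3][CH:7]=[C:2]1c1cc(F)cc(F)c1`? The boron atom B8 carries two methyl groups and is bonded to C9, the one saturated ring carbon, which also bears a hydrogen atom. The difluorophenyl group, with its two fluorine atoms meta to the ring bond, stands on C2, a direct neighbour of C9. C2 bears no hydrogen atom. C4, the other neighbour of C9, bears a hydrogen atom and no other group, and C3 and C7 likewise bear one hydrogen atom each.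

Which ring bonds are double at the start? As drawn, C4-C3 and C7-C2 are the double bonds, while C3-C7 and C9-C2 are single bonds.

Which bonds change? The boron atom exchanges one ring carbon for another: B8-C9 breaks and B8-C4 forms. Boron has three bonds on both sides of the reaction, two to methyl carbons and one to a ring carbon. Four ring bonds change their order. C4-C3 drops to a single bond, and so does C7-C2. C3-C7 rises to a double bond, and so does C9-C2. The methyl groups and the difluorophenyl group take part in none of these changes.

What is new in the product, `C[B:8](C)[C@H:4]1[CH:3]=[CH:7][C:2](c2cc(F)cc(F)c2)=[CH:9]1`? The saturated ring carbon is now C4, bearing boron and a hydrogen atom. C9 stands between C4 and C2, and C2 keeps the difluorophenyl group.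

Counted from the reactant at its lowest located minimum: electronic energies, gas phase, geometries from B3LYP-D3(BJ)/def2-SVP throughout. 5.2 kcal/mol at B3LYP-D3(BJ)/def2-SVP, 5.8 kcal/mol at B3LYP-D3(BJ)/def2-TZVP: this step's barrier moves by +0.6 kcal/mol between the two. The class's own record, 38 steps computed alike: a median move of +0.7 kcal/mol, eight of ten from +0.3 kcal/mol to +0.9 kcal/mol: this step lies inside that span. A next step of this class computed alike: its barrier at B3LYP-D3(BJ)/def2-SVP plus the class's median, give or take 0.4 kcal/mol, is what to expect at B3LYP-D3(BJ)/def2-TZVP: it held in eight of ten or more of these steps. On this step itself 5.2 kcal/mol with the median added gives 5.9 kcal/mol, 0.1 kcal/mol from the 5.8 kcal/mol at B3LYP-D3(BJ)/def2-TZVP: within that allowance; without the median added the miss is 0.6 kcal/mol; this step is one of the 38 steps counted.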